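Let us put both reactants on the board and read what hangs on the reacting atoms. The amino alcohol is `C=C[CH:4]([NH2:5])[CH2:9]O`. C4 bears a vinyl group, the amino nitrogen N5 and the hydroxymethyl carbon C9. N5 holds two hydrogens, one of them H5. The partner is formaldehyde, `[O:7]=[CH2:2]`, with carbonyl carbon C2 and oxygen O7.

Now the bonds. Written out for channel 2, the step is `C=C[CH:4]([NH2:5])[CH2:9]O.[O:7]=[CH2:2]>>[H]/[N:5]=[CH:4]/C=C.O[CH2:9][CH2:2][OH:7]`. C9-C2 forms and O7-H5 forms. C9-C4 breaks and H5-N5 breaks. C4-N5 rises to a double bond, and C2-O7 drops to a single bond. The reacting atoms form a ring of six atoms at the transition state. Channel 1 changes the very same bonds, with the same ring. We get ethane diol, `OCCO`, in both channels, next to a vinyl imine. The fork lies in that imine alone: channel 2 gives `[H]/[N:5]=[CH:4]/C=C` and channel 1 gives `[H]/[N:5]=[CH:4]\C=C`, which differ in the geometry drawn about the C4-N5 double bond.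

What would one expect from the drawings alone? The forecaster pictured H5 inside the ring and the hydrogen that stays on N5 outside it. The forecaster reasoned that a vinyl group on the side of that remaining hydrogen would come close to the leaving C9 fragment and its hydroxyl oxygen. It reasoned that the opposite placement would be the more open one. The forecaster thought that the imine of channel 2 should also be the more comfortable product, and that the transition state would feel this preference. Conjugation of the vinyl group with the new double bond was thought to be available in either channel. The forecaster expected that channel 2 would have the lower barrier.

We look at the two saddle points next, and we need a measure: bond orders are Wiberg bond orders in the IAO basis, at B3LYP-D3(BJ)/def2-SVP on the data set's geometries. For the new carbon-carbon bond, C9-C2 has made 41% of its change in bond order at the transition state of channel 2, and C2-C9 has made 40% of its change in bond order at the transition state of channel 1. Within channel 2, at the transition state of channel 2, C9-C2 is less advanced than C9-C4, and at the transition state of channel 2, O7-H5 is less advanced than C9-C2. Channel 1 gives us the same kind of statements: at the transition state of channel 1, C9-C4 is further along than C2-C9, and at the transition state of channel 1, C2-C9 is further along than O7-H5. On where the saddle points stand overall, the transition state is early in both channels. Setting the two pictures side by side, the two channels are about the same in the mean share of their change in bond order that the four forming and breaking bonds have made, the share of its change in bond order that O7-H5 has made, the share of its change in bond order that C9-C4 has made, the share of its change in bond order that H5-N5 has made and the synchronicity, all at the transition state.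

Now we want energies, and the convention comes with them: the level is B3LYP-D3/TZVP in the gas phase and the energies are given in electronic energy, unless something else is named; a barrier is counted from the separate reactants, each as the data set optimised it on its own. The energies are the RGD1 data set's own, at B3LYP-D3/TZVP; the set assigned each saddle point to its reaction with a trained classifier and reports no path followed from any of them at a DFT level; bond orders and charges are ours, at B3LYP-D3(BJ)/def2-SVP on the data set's geometries. For the two sides of the equation the calculation gives a reaction energy on channel 2 of -0.3 kcal/mol in electronic energy at B3LYP-D3/TZVP in the gas phase (between the molecules of the two sides, each as the data set optimised it on its own). Beside it stands a reaction energy on channel 1 of -0.3 kcal/mol in electronic energy at B3LYP-D3/TZVP in the gas phase (between the molecules of the two sides, each as the data set optimised it on its own). Set against each other, the reaction energy in electronic energy at B3LYP-D3/TZVP in the gas phase (between the molecules of the two sides, each as the data set optimised it on its own) on channel 1, -0.3 kcal/mol, and that on channel 2, -0.3 kcal/mol, are about the same. How high are the two barriers? On the barriers: the blind forecast that channel 2 would have the lower barrier does not hold: the barrier in electronic energy at B3LYP-D3/TZVP in the gas phase (above the separate reactants, each as the data set optimised it on its own) on channel 1, 54.9 kcal/mol, and that on channel 2, 54.5 kcal/mol, are about the same. For the gap the calculation gives this much: the barrier in electronic energy at B3LYP-D3/TZVP in the gas phase (above the separate reactants, each as the data set optimised it on its own) of channel 2 and that of channel 1 lie 0.4 kcal/mol apart, which counts as about the same. As for the fork itself, channel 2 and channel 1 lie too close to name a winner.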